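Take the structure on the left of this reaction, class: `N/[C:6](=[NH+:2]/[CH2-:9])[C@@H:5](N)[CH3:4]>>N/[C:6]([NH:2][CH2:9][CH3:4])=[CH:5]\N`. What sits on the reacting atoms? C5 carries a methyl group, whose carbon is C4, along with an amino group and one hydrogen, and C5 is bonded to C6. C6 carries a second amino group and a double bond to N2. N2 bears the formal plus charge and is joined to C9, a methylene end with the formal minus charge.

Now compare the right side. What has changed? C4 now sits on C9, which gives an ethyl group on N2. So C9-C4 is the new bond and C4-C5 breaks. In the same step C6-C5 rises to a double bond and N2-C6 drops to a single bond. At the saddle point the reacting atoms form a ring of five atoms.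

The saddle point and the minima on both sides were optimised at B3LYP-D3(BJ)/def2-SVP, and every other level here is a single point on those geometries. Two questions are open: how high is the barrier at the geometry's own level, and what do the other levels give?

Now to energies: what follows is electronic energy at B3LYP-D3(BJ)/def2-SVP in the gas phase wherever nothing else is named, with each barrier counted from the minimum at the reactant end of the path. To pass the saddle point, you have to cross a 39.6 kcal/mol barrier in electronic energy above the minimum at the reactant end of the path at B3LYP-D3(BJ)/def2-SVP in the gas phase. The next single point brings a 42.6 kcal/mol barrier in electronic energy above the minimum at the reactant end of the path at M06-2X/def2-TZVP//B3LYP-D3(BJ)/def2-SVP in the gas phase. The one after it returns a 42.3 kcal/mol barrier in electronic energy above the minimum at the reactant end of the path at ωB97M-V/def2-TZVP//B3LYP-D3(BJ)/def2-SVP in the gas phase.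

And the two ends of the path? The geometry's own level yields a -33.8 kcal/mol reaction energy in electronic energy between the minima at the two ends of the path at B3LYP-D3(BJ)/def2-SVP in the gas phase. Your second level gives a -36.7 kcal/mol reaction energy in electronic energy between the minima at the two ends of the path at M06-2X/def2-TZVP//B3LYP-D3(BJ)/def2-SVP in the gas phase. The third comes out at a -37.8 kcal/mol reaction energy in electronic energy between the minima at the two ends of the path at ωB97M-V/def2-TZVP//B3LYP-D3(BJ)/def2-SVP in the gas phase.

How far apart do the barriers stand, level by level? Set against B3LYP-D3(BJ)/def2-SVP, M06-2X/def2-TZVP//B3LYP-D3(BJ)/def2-SVP raises the barrier, counted from the minimum at the reactant end of the path, by 3.0 kcal/mol, both in electronic energy in the gas phase. Now take the remaining level the same way: set against B3LYP-D3(BJ)/def2-SVP, ωB97M-V/def2-TZVP//B3LYP-D3(BJ)/def2-SVP raises the barrier, counted from the minimum at the reactant end of the path, by 2.8 kcal/mol, both in electronic energy in the gas phase.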